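A: On seeing `C[Si](C)(C)[C:2](/[CH:4]=[CH:3]/C)=[CH:1]/[CH3:9]>>C[Si](C)(C)/[C:2](=[CH:4]/[CH2:3]C)[CH:1]=[CH2:9]`, the forecaster thought that H9 would leave the methyl carbon C9 and land on C3 at the far end of the diene. It reasoned that the double bonds would slide one position along the chain.

B: What class of step are we talking about?

A: The step drawn here, read from left to right, is a [1,5]-sigmatropic hydrogen shift.

B: Walk me through the drawing before we go further.

A: On the left, C1 carries the methyl carbon C9 and is doubly bonded to C2. C2 carries the trimethylsilyl group and is singly bonded to C4, and C4 is doubly bonded to C3, which bears a methyl group. Going across, H9-C3 forms and H9-C9 breaks. C9-C1 rises to a double bond and C1-C2 drops to a single bond. C2-C4 rises to a double bond and C4-C3 drops to a single bond.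

B: What would set the height of the barrier, from the structures alone?

A: The forecaster expected two costs. The hydrogen would have to cross between two carbons that are not bonded, and the diene would have to rotate into its s-cis form beforehand.

B: Would the silyl group change that?

A: The forecaster judged that the trimethylsilyl group would lower the barrier only marginally because it would sit away from both ends of the transfer. It reasoned that the effects of the methyl on C3 would roughly cancel.

B: And what look would the transition state have?

A: The forecaster reasoned that the step would be mildly uphill since a terminal methylene would replace an internal alkene. It expected this to push the transition state slightly toward the product, with the bond to C3 a bit shorter than the bond to C9. The forecaster concluded that the hydrogen would still stand close to midway and that the transition state would be central.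

B: Then let us turn to the calculation. On what footing do its energies stand?

A: Unless something else is named, barriers are counted from the minimum at the reactant end of the path and given in electronic energy, in the gas phase, at ωB97M-V/def2-TZVP//B3LYP-D3(BJ)/def2-SVP.

B: How high is the climb?

A: The calculation gives a barrier that comes to 39.5 kcal/mol above the minimum at the reactant end of the path, in electronic energy at ωB97M-V/def2-TZVP//B3LYP-D3(BJ)/def2-SVP in the gas phase. The blind forecast of 37.0 kcal/mol for the barrier in electronic energy above the minimum at the reactant end of the path at ωB97M-V/def2-TZVP//B3LYP-D3(BJ)/def2-SVP in the gas phase proved 2.5 kcal/mol too low.

B: And between the two ends of the path?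

A: Next comes a reaction energy of 2.9 kcal/mol between the minima at the two ends of the path, in electronic energy at ωB97M-V/def2-TZVP//B3LYP-D3(BJ)/def2-SVP in the gas phase.

B: How far have the two bonds to the hydrogen come at the top?

A: Charges are IAO charges and bond orders are Wiberg bond orders in the IAO basis, at B3LYP-D3(BJ)/def2-SVP. The transition state pairs H9-C3 with a bond order of 0.46 at the transition state with H9-C9 with a bond order of 0.45. H9-C3 stands at 49% of its change in bond order, and H9-C9 stands at 53% of its change in bond order. The two forming and breaking bonds have made 51% of their change in bond order on average.

B: Where does that place the transition state?

A: The blind forecast that the transition state would be central holds: this is a central transition state. H9-C9 and H9-C3 are about equally far along at the transition state. Along the path H9-C9 and H9-C3 change together, and the path has a single stage.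

B: What happens along the carbon chain at that point?

A: The optimised structure has C9-C1 with a bond order of 1.40 at the transition state and C2-C4 with a bond order of 1.45. Beside these stand C1-C2 with a bond order of 1.42 and C4-C3 with a bond order of 1.35.

B: What of the charges along the transfer?

A: The hydrogen carries a charge of 0.14 e on H9 at the reactant end of the path and a charge of 0.14 e on H9 at the transition state. The carbon it leaves has a charge of -0.39 e on C9 at the reactant end of the path and a charge of -0.34 e on C9 at the transition state. The carbon it reaches has a charge of -0.12 e on C3 at the reactant end of the path and a charge of -0.18 e on C3 at the transition state.

B: That leaves the distances. What about the bond being broken?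

A: The path opens with H9-C9 measuring 1.10 Å at the reactant end of the path. Then comes H9-C9 measuring 1.45 Å at the transition state. The forecast of 1.44 Å for H9-C9 proved 0.01 Å too short, which counts as a hit.

B: And the bond being made?

A: The path closes with H9-C3 measuring 1.10 Å at the product end of the path. At the saddle of the path, the calculation has H9-C3 measuring 1.43 Å at the transition state. The forecast of 1.41 Å for H9-C3 proved 0.02 Å too short, which counts as a hit.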